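The bonds we have to make and break all sit in one line on the board: `CC(=O)[CH:6]=[N+:1]=[N-:9].C[C:8]#[C:5]C=O>>CC(=O)[C@H:6]1[N:1]=[N:9][C:8](C)=[C:5]1C=O`. Two bonds form, C6-C5 and N9-C8. Every link drawn on the left is still there on the right, so the remaining changes in the drawing are changes of order. C6-N1 drops to a single bond. C5-C8 is a triple bond on the left and a double bond on the right. C6 carries the acetyl group, C5 the formyl group and C8 a methyl group. In the product, C6, N1, N9, C8 and C5 make up a ring of five atoms. The step drawn here, read from left to right, is a 1,3-dipolar cycloaddition of a diazo compound to an alkyne.

Now we ask where the calculation stands. The saddle point and the minima on both sides were optimised at B3LYP-D3(BJ)/def2-SVP in gas phase, and at the saddle point the reacting atoms form a ring of five atoms. Every other level here is a single point on those geometries. Three questions are open. How high is the barrier at the level of the geometries? What barrier does each other level give on them? And what is the shift for each level?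

We need one convention for the energies: unless the sentence names something else, read every energy as electronic energy at B3LYP-D3(BJ)/def2-SVP in the gas phase and every barrier as measured from the separated molecules. The level of the geometries gives us a barrier of 12.0 kcal/mol in electronic energy above the separated molecules at B3LYP-D3(BJ)/def2-SVP in the gas phase. The other four levels come in two pairs, each pair sharing a basis set, and we take them pair by pair. The opening member of the first pair gives a barrier of 18.5 kcal/mol in electronic energy above the separated molecules at B3LYP/6-31G(d)//B3LYP-D3(BJ)/def2-SVP in the gas phase. Its companion gives a barrier of 14.2 kcal/mol in electronic energy above the separated molecules at M06-2X/6-31G(d)//B3LYP-D3(BJ)/def2-SVP in the gas phase. Turning to the second pair, we write down a barrier of 17.1 kcal/mol in electronic energy above the separated molecules at ωB97M-V/def2-TZVP//B3LYP-D3(BJ)/def2-SVP in the gas phase. Its companion comes out with a barrier of 20.0 kcal/mol in electronic energy above the separated molecules at ωB97X-D/def2-TZVP//B3LYP-D3(BJ)/def2-SVP in the gas phase.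

Next we look at the two ends of the path, the separate reactants and the separate product. What does each level give for that step as a whole? We start again with the level of the geometries, which gives a -48.2 kcal/mol reaction energy in electronic energy between the separate, relaxed molecules of the two sides at B3LYP-D3(BJ)/def2-SVP in the gas phase. The first pair opens with a -43.3 kcal/mol reaction energy in electronic energy between the separate, relaxed molecules of the two sides at B3LYP/6-31G(d)//B3LYP-D3(BJ)/def2-SVP in the gas phase. Its companion gives a -52.7 kcal/mol reaction energy in electronic energy between the separate, relaxed molecules of the two sides at M06-2X/6-31G(d)//B3LYP-D3(BJ)/def2-SVP in the gas phase. In the second pair we find a -49.0 kcal/mol reaction energy in electronic energy between the separate, relaxed molecules of the two sides at ωB97M-V/def2-TZVP//B3LYP-D3(BJ)/def2-SVP in the gas phase. The last entry on the board is a -46.8 kcal/mol reaction energy in electronic energy between the separate, relaxed molecules of the two sides at ωB97X-D/def2-TZVP//B3LYP-D3(BJ)/def2-SVP in the gas phase.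

That leaves the third question, and we keep the same order of levels. For the opening member of the first pair, in electronic energy in the gas phase, the change from B3LYP-D3(BJ)/def2-SVP to B3LYP/6-31G(d)//B3LYP-D3(BJ)/def2-SVP raises the barrier, counted from the separated molecules, by 6.5 kcal/mol. For its companion, in electronic energy in the gas phase, the change from B3LYP-D3(BJ)/def2-SVP to M06-2X/6-31G(d)//B3LYP-D3(BJ)/def2-SVP raises the barrier, counted from the separated molecules, by 2.2 kcal/mol. Moving to the second pair, in electronic energy in the gas phase, the change from B3LYP-D3(BJ)/def2-SVP to ωB97M-V/def2-TZVP//B3LYP-D3(BJ)/def2-SVP raises the barrier, counted from the separated molecules, by 5.1 kcal/mol. And for the final level on the board, in electronic energy in the gas phase, the change from B3LYP-D3(BJ)/def2-SVP to ωB97X-D/def2-TZVP//B3LYP-D3(BJ)/def2-SVP raises the barrier, counted from the separated molecules, by 8.0 kcal/mol.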